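On seeing `N/[C:4]([OH:6])=[C:5](\N)[CH:8]=O`, the forecaster thought of a four-centre fragmentation. The hydroxyl oxygen O6 stands on C4, and the formyl carbon C8 stands on the neighbouring alkene carbon C5. The products are `N[C:4]#[C:5]N` and `O=[CH:8][OH:6]`. To reach them, C8-O6 forms, while C4-O6 breaks and C5-C8 breaks. The reacting atoms C4, C5, C8 and O6 close a ring of four atoms at the transition state.

The forecaster reasoned that a ring of this kind would offer poor orbital overlap for a single-step passage. It reasoned that the lone pairs on O6 would relieve this only in part, so the barrier should be very large. The forecaster argued that the two amino groups would stabilise the reactant through conjugation with the formyl group, but was mistaken in counting both, as only the one on C4 can donate into the carbonyl. It thought that the same groups would do less for the diaminoalkyne, so the step should cost a great deal of energy. The forecaster inferred that the transition state would then look like the products and should be late. The bond from C4 to O6 was expected to be already long there. The new bond from O6 to C8 was expected to be fairly short, since the forecaster pictured the oxygen lone pair adding readily to the formyl carbon.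

The geometry of the saddle point comes first. In the reactant minimum the optimised structure has C4-O6 at 1.34 Å at the reactant end of the path and C5-C8 at 1.43 Å. At the top of the path the forming bond is found as C8-O6 at 1.58 Å at the transition state. For this new contact, the forecast of 1.70 Å for C8-O6 was 0.12 Å too long, which counts as a hit. At the far end the same bond stands as C8-O6 at 1.34 Å at the product end of the path. The bond that releases the oxygen from the alkene carbon appears at the saddle point as C4-O6 at 2.09 Å at the transition state. The forecast of 1.90 Å for C4-O6 was 0.19 Å too short. The carbon-carbon bond to the formyl group is found there as C5-C8 at 1.57 Å.

How far has each bond come? A convention is needed for this question: charges are IAO charges and bond orders are Wiberg bond orders in the IAO basis, at B3LYP-D3(BJ)/def2-SVP. The analysis shows C8-O6 with a bond order of 0.67 at the transition state, C4-O6 with a bond order of 0.26 and C5-C8 with a bond order of 0.82. The alkene bond itself appears as C4-C5 with a bond order of 1.65. In terms of progress, C4-O6 has made 77% of its change in bond order, and C8-O6 has made 60% of its change in bond order. For the third bond, C5-C8 has made 32% of its change in bond order. As for the sequence, along the path C4-O6 changes before C5-C8, and the path runs in two stages through a single transition state, with no minimum between them. The charges give the accompanying shift of electrons. The oxygen carries -0.45 e on O6 at the reactant end of the path and -0.57 e on O6 at the transition state. The carbon that it leaves carries 0.36 e on C4 at the reactant end of the path and 0.06 e on C4 at the transition state. The carbon that it joins carries 0.20 e on C8 at the reactant end of the path and 0.32 e on C8 at the transition state. On average the three forming and breaking bonds stand at 56% of their change in bond order. On the placement of the saddle point along the path, the blind forecast that the transition state would be late does not hold: this is a central transition state.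

The energies remain. Their convention is stated once: the level is ωB97M-V/def2-TZVP//B3LYP-D3(BJ)/def2-SVP in the gas phase and the energies are given in electronic energy, unless something else is named; a barrier is counted from the minimum at the reactant end of the path. Between the two ends the calculation finds a reaction energy in electronic energy between the minima at the two ends of the path at ωB97M-V/def2-TZVP//B3LYP-D3(BJ)/def2-SVP in the gas phase that comes to 36.7 kcal/mol. Two other functionals are available for the height of the saddle point. The geometry level itself yields a barrier of 72.5 kcal/mol in electronic energy above the minimum at the reactant end of the path at B3LYP-D3(BJ)/def2-SVP in the gas phase. A second single-point evaluation yields a barrier of 75.3 kcal/mol in electronic energy above the minimum at the reactant end of the path at M06-2X/def2-TZVP//B3LYP-D3(BJ)/def2-SVP in the gas phase. The reference evaluation returns a barrier of 71.9 kcal/mol in electronic energy above the minimum at the reactant end of the path at ωB97M-V/def2-TZVP//B3LYP-D3(BJ)/def2-SVP in the gas phase. Against this value, the blind forecast of 60.0 kcal/mol for the barrier in electronic energy above the minimum at the reactant end of the path at ωB97M-V/def2-TZVP//B3LYP-D3(BJ)/def2-SVP in the gas phase was 11.9 kcal/mol too low.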